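What has to happen to the bonds in `C[N-:1][N+:2]#[C:4]C(F)(F)F.C[C:9]#[C:7]CO>>C[n:1]1[n:2][c:4](C(F)(F)F)[c:9](C)[c:7]1CO`, and how high is the barrier of this step?

As drawn, from left to right, this step is a 1,3-dipolar cycloaddition of a nitrile imine to an alkyne.

Two bonds have to be made, C4-C9 and N1-C7, and no bond breaks. Of the bonds already present, C4-N2 and C9-C7 are each drawn as triple bonds in the reactants, and each drops to a double bond in the written form of the product's ring. N2-N1 is drawn as a single link on both sides.

Now the two molecules. In `C[N-:1][N+:2]#[C:4]C(F)(F)F` the three reacting atoms form a chain, N1, N2 and C4. N1 stands at one end, with the negative formal charge and a methyl group. N2 stands in the middle, with the positive formal charge and no substituent. C4 stands at the other end and bears a trifluoromethyl group.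

In `C[C:9]#[C:7]CO` the reacting atoms are the two ends of the triple bond. C9 bears a methyl group and C7 a hydroxymethyl group, and neither carries a hydrogen. The hydroxyl group and the fluorines have no bond that changes in this step.

The pairing as drawn joins the two ends of the chain to the two ends of the triple bond: C4, with its trifluoromethyl group, meets the methyl-bearing C9, and N1, with its methyl group, meets the hydroxymethyl-bearing C7.

At the saddle point the reacting atoms form a ring of five atoms.

The product `C[c:9]1[c:4](C(F)(F)F)[n:2][n:1](C)[c:7]1CO` is a neutral five-membered ring built from N1, N2, C4, C9 and C7, and the formal charges of N1 and N2 are gone.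

Barriers from the separated molecules, in electronic energy, in the gas phase, on geometries optimised at B3LYP-D3(BJ)/def2-SVP.

The barrier of this step: 3.8 kcal/mol at B3LYP-D3(BJ)/def2-SVP; 7.4 kcal/mol at B3LYP-D3(BJ)/def2-TZVP; the move, +3.6 kcal/mol.

That move has a median of +2.5 kcal/mol in its class (103 steps computed alike) and runs from +2.0 kcal/mol to +3.6 kcal/mol in eight of ten: this step lies at the upper edge of that span.

What to allow for on a next step of this class computed alike: 1.1 kcal/mol around the barrier at B3LYP-D3(BJ)/def2-SVP with the class's median added, as in eight of ten or more of these steps.

Held against this step: the sum, 6.3 kcal/mol, lies 1.1 kcal/mol from the barrier at B3LYP-D3(BJ)/def2-TZVP, 7.4 kcal/mol: inside the allowance.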